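Start with what the forecaster had on the desk, and you will see how short the supply was. There were the two drawn reactants, the drawn product, and the bonds that change. There was no geometry, no energy and no orbital. Here is the whole step with its labels: `C/[CH:6]=[CH:5]\[C-:9]=[NH2+:4].[H][H]>>C[CH2:6]/[CH:5]=[CH:9]/[NH2:4]`. To keep the names straight, partner A is `C/[CH:6]=[CH:5]\[C-:9]=[NH2+:4]`, which bears N4, C5, C6 and C9, and partner B is `[H][H]`, which bears Ha and Hb.

What can you read off the drawing yourself? C9 carries a formal negative charge and N4, its neighbour, a formal positive one. C9 is bonded to C5, and C5 is drawn with a double bond to C6, which bears the methyl group. In the step, C9-Ha forms, C6-Hb forms, and Hb-Ha breaks. The reacting atoms make a ring of five at the saddle point.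

Now the forecast. The forecaster reasoned that the negatively charged carbon would act as a strong base and would draw one hydrogen toward itself like a proton. It thought that the other hydrogen would then take on the character of a hydride, to be handed to the end of the conjugated chain. The forecaster judged the charged starting molecule to be very high in energy, and it judged the neutral product with its two new bonds to hydrogen to be much more stable. A step so strongly downhill should pass through an early transition state, the forecaster argued. From there it expected a bond between the two hydrogens that was only a little stretched, and it expected the new bond at the charged carbon to be still long. The barrier, it reasoned, should lie far below that of a nonpolar addition of hydrogen to a diene.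

So much for reasoning from the drawing. What does the optimised saddle point look like? Begin with the bond that has to go. At the start of the path the calculation has Hb-Ha at 0.77 Å at the reactant end of the path, and at the top of the path it has Hb-Ha at 0.91 Å at the transition state. On that distance, the forecast of 0.92 Å for Hb-Ha came out 0.01 Å too long, which counts as a hit.

And the bond at the charged carbon? The same structure shows C9-Ha at 1.60 Å, on its way to C9-Ha at 1.10 Å at the product end of the path. The blind forecast of 1.50 Å for C9-Ha at the transition state came out 0.10 Å too short, which counts as a hit. The other new bond can be set beside it: C9-Ha at the transition state, 1.60 Å, is shorter than C6-Hb, 1.84 Å.

Lengths are one measure; how far has the bonding itself moved? A word on terms: by bond order is meant the Wiberg bond order in the IAO basis, by charge the IAO charge, at B3LYP-D3(BJ)/def2-SVP. For the bond that breaks, Hb-Ha stands at 38% of its change in bond order at the transition state. For the two that form, C9-Ha stands at 33% of its change in bond order, and C6-Hb stands at 26% of its change in bond order. Over all of them, the three forming and breaking bonds have made 33% of their change in bond order on average. Where along the path does that place the saddle point? The blind forecast that the transition state would be early holds: this is an early transition state.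

You may also ask which way electrons can pass between the two molecules. The frontier orbitals speak to that: the gap from the HOMO of partner A to the LUMO of partner B at B3LYP-D3(BJ)/def2-SVP, 7.0 eV, is smaller than the gap from the HOMO of partner B to the LUMO of partner A at B3LYP-D3(BJ)/def2-SVP, 10.5 eV.

That leaves the height of the climb. A convention comes before any energy: energies are given in electronic energy at ωB97M-V/def2-TZVP//B3LYP-D3(BJ)/def2-SVP in the gas phase, unless something else is named, and a barrier is counted from the separated molecules. As for the course of the path, the path runs in one stage. The computed profile yields a barrier in electronic energy above the separated molecules at ωB97M-V/def2-TZVP//B3LYP-D3(BJ)/def2-SVP in the gas phase that comes to 33.6 kcal/mol. Against this value, the blind forecast of 18.0 kcal/mol for the barrier in electronic energy above the separated molecules at ωB97M-V/def2-TZVP//B3LYP-D3(BJ)/def2-SVP in the gas phase came out 15.6 kcal/mol too low.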